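In `COC(=O)[C@:4]12[C@@H](C=O)[C@H](C)[C@H:6]([CH:5]=[CH:2]1)[O:3][C:1]2=O>>COC(=O)[C:4]1=[CH:2][CH:5]=[CH:6][C@@H](C)[C@@H]1C=O.O=[C:1]=[O:3]`, the bonds to break are C4-C1 and C6-O3, and no new bond joins two atoms that were apart. The step drawn here, read from left to right, is a retro-Diels-Alder loss of carbon dioxide from the bicyclic adduct of a 2-pyrone and an alkene.

The reactant is a bicycle with bridgeheads C4 and C6, and three bridges run between them. Bridge one is the alkene: C2 and C5 are doubly bonded to each other, with C2 attached to C4 and C5 attached to C6. Bridge two is the lactone: C1 is a carbonyl carbon attached to C4, and O3 links C1 to C6. Bridge three is two saturated carbons, the one on C4 carrying the aldehyde group and the one on C6 carrying the methyl group. Note the bridgeheads: C4 has no hydrogen and bears the methyl ester group, while C6 bears one hydrogen next to O3.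

Once C4-C1 and C6-O3 are broken, the lactone bridge leaves as carbon dioxide, `O=[C:1]=[O:3]`, and O3-C1 rises to a double bond. The carbon skeleton left behind, `COC(=O)[C:4]1=[CH:2][CH:5]=[CH:6][C@@H](C)[C@@H]1C=O`, is a single six-membered ring. In it, C4-C2 and C5-C6 each rise to a double bond and C2-C5 drops to a single bond, which gives a conjugated diene with the ester group on C4 and one hydrogen on C6.

Geometries from B3LYP-D3(BJ)/def2-SVP; on them electronic energies in the gas phase, barriers from the reactant at its lowest located minimum. Between B3LYP-D3(BJ)/def2-SVP and ωB97M-V/def2-TZVP this step's barrier moves by +7.2 kcal/mol: from 29.3 kcal/mol to 36.5 kcal/mol. In its class, 244 steps computed alike, the same change comes to +6.9 kcal/mol in the median and to between +6.3 kcal/mol and +7.3 kcal/mol in eight of ten: this step lies inside that span. Take the barrier at B3LYP-D3(BJ)/def2-SVP of a next step computed alike and add the median of its class; the barrier at ωB97M-V/def2-TZVP should lie within 0.6 kcal/mol of that: eight of ten or more of the counted steps lay inside. This step's own two misses: 7.2 kcal/mol with nothing added, 0.3 kcal/mol with the median added (36.2 kcal/mol against 36.5 kcal/mol); the second is within the allowance. This step belongs to the 244 steps counted.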